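Put yourself in the forecaster's seat for a moment. You have the structures in front of you, the bonds that change, the level of theory and the medium. You have no number from the calculation at all: no energy, no length, and no geometry of the transition state. Here is what you can see: `C/[N+:9]([CH2-:3])=[CH:6]/[C:1](C)=O.C1CC1[CH:2]=[CH2:4]>>C[N:9]1[CH2:3][C@H:2](C2CC2)[CH2:4][C@@H:6]1[C:1](C)=O`.

The step drawn here, read from left to right, is a 1,3-dipolar cycloaddition of an azomethine ylide to an alkene.

Partner A is `[CH2-:3]/[N+:9](C)=[CH:6]\[C:1](C)=O`, which bears C1, C3, C6 and N9, and partner B is `[CH2:4]=[CH:2]C1CC1`, which bears C2 and C4.

Read the labels with me. In partner A, N9 carries a methyl group and stands between C3, a methylene end, and C6. C6 bears the acetyl group, whose carbonyl carbon is C1. In partner B, C2 bears the cyclopropyl ring and C4 is the terminal carbon of the double bond. Notice which carbon meets which: C6 meets C4, and C3 meets C2. Two bonds form, C6-C4 and C3-C2. The product carries a five-membered ring with one nitrogen atom.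

What can you reason from that alone? You now know what the forecaster knew, so follow its thinking. The forecaster reasoned that the acetyl group on C6 would stabilise the ylide and make it less reactive. It thought that the alkene would be unactivated. It reasoned that the entropic cost of bringing two molecules together would add to the barrier. The forecaster inferred a free energy barrier from these considerations.

And the forming bonds? The forecaster reasoned that the unsubstituted carbon C4 would be the easiest to bond, and that it would pair with C6. It expected C6-C4 to be the shorter forming bond. It expected the bond to the internal carbon C2 to lag. The forecaster pictured both bonds as still distant from their final length and the ring as quite open. It judged the transition state to be central.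

Now open the calculation. How high is the climb? Before any energy, you need the convention.

Here the level is ωB97X-D/def2-TZVP//B3LYP-D3(BJ)/def2-SVP in the gas phase, energies are told in free energy (low modes after Grimme, 1 M) and a barrier is measured from the separated molecules, save where something else is named.

The electronic figure comes as a barrier of 2.2 kcal/mol at B3LYP-D3(BJ)/def2-SVP in the gas phase, in electronic energy, above the separated molecules. The free-energy figure stands at a barrier of 20.3 kcal/mol at ωB97X-D/def2-TZVP//B3LYP-D3(BJ)/def2-SVP in the gas phase, in free energy (low modes after Grimme, 1 M), above the separated molecules. The blind forecast of 21.0 kcal/mol for the barrier in free energy (low modes after Grimme, 1 M) above the separated molecules at ωB97X-D/def2-TZVP//B3LYP-D3(BJ)/def2-SVP in the gas phase lies 0.7 kcal/mol over the calculated value and counts as a hit.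

Where does the step end? The path closes with a reaction energy of -37.4 kcal/mol at ωB97X-D/def2-TZVP//B3LYP-D3(BJ)/def2-SVP in the gas phase, in free energy (low modes after Grimme, 1 M), between the separate, relaxed molecules of the two sides.

What does it cost to bring each partner into shape? The electronic distortion energy of partner A at B3LYP-D3(BJ)/def2-SVP in the gas phase, 11.9 kcal/mol, is larger than that of partner B, 8.4 kcal/mol. And how strongly do the two attract? The calculation has an electronic interaction energy of -18.2 kcal/mol between the two distorted partners at the transition state at B3LYP-D3(BJ)/def2-SVP in the gas phase.

Now turn to the orbitals. The gap from the HOMO of partner B to the LUMO of partner A at B3LYP-D3(BJ)/def2-SVP, 5.3 eV, is smaller than the gap from the HOMO of partner A to the LUMO of partner B at B3LYP-D3(BJ)/def2-SVP, 5.6 eV. One more convention comes in here. Bond orders are Wiberg bond orders in the IAO basis and charges are IAO charges, at B3LYP-D3(BJ)/def2-SVP.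

Which way has charge moved by the transition state? Partner A has given up 0.06 e of charge at the transition state, and partner B has taken up 0.06 e of charge at the transition state. Atom by atom, C6 shows a charge of -0.27 e on C6 at the reactant end of the path and a charge of -0.18 e on C6 at the transition state. For C3 you find a charge of -0.22 e on C3 at the reactant end of the path and a charge of -0.20 e on C3 at the transition state.

Next, look at the structure itself. The transition state has a single imaginary frequency of 367i cm-1, and the path runs in one stage. What about the bond at C4? The optimised structure has a C6-C4 distance of 2.46 Å at the transition state. The forecast of 2.20 Å for C6-C4 is 0.26 Å shorter than the calculated value.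

Turn to the bond at C2, and you find a C3-C2 distance of 2.22 Å. The forecast of 2.38 Å for C3-C2 is 0.16 Å longer than the calculated value. C3-C2 at the transition state, 2.22 Å, is shorter than C6-C4, 2.46 Å. The blind forecast that C6-C4 would be the shorter forming bond, with the bond to C2 lagging, does not hold. For scale, set beside these a C6-C4 distance of 1.56 Å at the product end of the path and a C3-C2 distance of 1.56 Å.

One measure remains. What do the bond orders say of the forming bonds? The transition state carries a bond order of 0.26 for C6-C4 at the transition state and a bond order of 0.37 for C3-C2. Between the two alkene carbons you read a bond order of 1.55 for C4-C2. Inside partner A, you read a bond order of 1.16 for C6-C1 and a bond order of 1.33 for C3-N9.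

How far have the forming bonds come? C6-C4 stands at 27% of its change in bond order, and C3-C2 stands at 38% of its change in bond order. The two forming bonds have made 32% of their change in bond order on average, and the calculation assigns a synchronicity of 0.83 at the transition state.

That leaves one question: where on the path does this transition state lie? The blind forecast that the transition state would be central does not hold: this is an early transition state.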